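`CO[CH:7](OC)[C:3](=O)[N:5]=[N+:2]=[N-:4]`

C7-N5 has to be made, and C7-C3 and N5-N2 have to be broken, in `CO[CH:7](OC)[C:3](=O)[N:5]=[N+:2]=[N-:4]>>CO[CH:7](OC)[N:5]=[C:3]=O.[N:2]#[N:4]`. The step drawn here, read from left to right, is a Curtius rearrangement.

The labelled atoms of the reactant, `CO[CH:7](OC)[C:3](=O)[N:5]=[N+:2]=[N-:4]`, form one open chain: C7, C3, N5, N2, N4. C7 is a saturated carbon that bears one hydrogen and two methoxy groups, and its fourth bond goes to C3. C3 is a carbonyl carbon, with a double bond to oxygen and a single bond to N5. N5 begins the azide group: it is double-bonded to N2, and N2 is in turn double-bonded to N4. As drawn, N2 bears a formal positive charge, N4 a formal negative charge, and N5 is formally neutral. The hydrogen and the two methoxy groups on C7 appear unchanged on both sides of the arrow, and so does the oxygen on C3.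

The changes centre on C7, C3 and N5. C7 parts from C3 and attaches to N5, the neighbouring atom along the chain, and N5 parts from N2. One bond forms and two break. Two further bonds change their order in the same step. C3-N5 rises to a double bond, which gives the new isocyanate group of `CO[CH:7]([N:5]=[C:3]=O)OC`, where C7 now stands on N5 and C3 bears two double bonds, to N5 and to oxygen. N2-N4 rises to a triple bond in `N#N`, a neutral molecule of dinitrogen.

The geometries come from B3LYP-D3(BJ)/def2-SVP; the barriers, electronic energies in the gas phase, count from the reactant at its lowest located minimum. -4.0 kcal/mol: by so much this step's barrier moves from B3LYP-D3(BJ)/def2-SVP, 33.9 kcal/mol, to ωB97M-V/def2-TZVP, 29.9 kcal/mol. The 203 steps of its class computed alike show -8.0 kcal/mol in the median for that change, eight of ten between -9.1 kcal/mol and -7.2 kcal/mol: this step lies over the upper end of that span. The barrier at B3LYP-D3(BJ)/def2-SVP with the class's median added came within 1.1 kcal/mol of the barrier at ωB97M-V/def2-TZVP in eight of ten or more of these steps: allow for as much on a next step of the class. Held against this step: the sum, 25.9 kcal/mol, lies 4.0 kcal/mol from the barrier at ωB97M-V/def2-TZVP, 29.9 kcal/mol: outside the allowance.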